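`CN(C)C(=O)[C:1]1=[N:5][C@@H:7](C)[CH2:2]1`

The bonds at stake are C2-C7, C2-C1, C1-N5 and N5-C7, and the reaction as drawn is `CN(C)C(=O)[C:1]1=[N:5][C@@H:7](C)[CH2:2]1>>CN(C)C(=O)[C:1](=[CH2:2])/[N:5]=[CH:7]/C`. C2-C7 breaks. C2-C1 rises to a double bond. N5-C7 rises to a double bond, and C1-N5 drops to a single bond. The reactant holds a four-membered ring. The dimethylamide group stands on C1 and a methyl group on C7.

The step drawn here, read from left to right, is a four-electron ring opening of a 1-azetine.

How high is the saddle point of this step? Which kind of energy gives that height, and from which starting point is it counted?

The height needs a convention before it can be stated. What follows is electronic energy at ωB97M-V/def2-TZVP on geometries from B3LYP-D3(BJ)/def2-SVP in the gas phase wherever nothing else is named, with each barrier counted from the reactant at its lowest located minimum. On this footing the step faces a 34.5 kcal/mol barrier in electronic energy above the reactant at its lowest located minimum at ωB97M-V/def2-TZVP//B3LYP-D3(BJ)/def2-SVP in the gas phase.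

What happens to that figure as further terms join the bare electronic energy? Zero-point energy comes first, and the step then has a 32.4 kcal/mol barrier in electronic energy with zero-point energy above the reactant at its lowest located minimum at ωB97M-V/def2-TZVP//B3LYP-D3(BJ)/def2-SVP in the gas phase. Enthalpy is the next kind, and here the step shows a 32.6 kcal/mol barrier in enthalpy above the reactant at its lowest located minimum at ωB97M-V/def2-TZVP//B3LYP-D3(BJ)/def2-SVP in the gas phase.

The free energy of activation is the free-energy difference between the saddle point and the reactant, the quantity that enters the rate of a step. For this molecule the calculation gives a 32.1 kcal/mol barrier in free energy (harmonic, 1 atm) above the reactant at its lowest located minimum at ωB97M-V/def2-TZVP//B3LYP-D3(BJ)/def2-SVP in the gas phase.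

How do the low modes enter? Going from electronic energy to free energy (low modes after Grimme, 1 atm) at B3LYP-D3(BJ)/def2-SVP in the gas phase lowers the barrier, counted from the reactant at its lowest located minimum, by 2.3 kcal/mol. The step itself then carries a 32.1 kcal/mol barrier in free energy (low modes after Grimme, 1 atm) above the reactant at its lowest located minimum at ωB97M-V/def2-TZVP//B3LYP-D3(BJ)/def2-SVP in the gas phase.

The standard state is the remaining choice. With it the step has a 32.1 kcal/mol barrier in free energy (harmonic, 1 M) above the reactant at its lowest located minimum at ωB97M-V/def2-TZVP//B3LYP-D3(BJ)/def2-SVP in the gas phase. Both choices at once give a 32.1 kcal/mol barrier in free energy (low modes after Grimme, 1 M) above the reactant at its lowest located minimum at ωB97M-V/def2-TZVP//B3LYP-D3(BJ)/def2-SVP in the gas phase.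

From where is the barrier counted? One molecule enters the step, so the zero is a minimum of that molecule, with no complex of partners to count from. The path also offers its own end as a starting point. Counted from there, the step has a 34.5 kcal/mol barrier in electronic energy above the minimum at the reactant end of the path at ωB97M-V/def2-TZVP//B3LYP-D3(BJ)/def2-SVP in the gas phase.

Where does the step lead? It has a reaction energy in electronic energy between the minima at the two ends of the path at B3LYP-D3(BJ)/def2-SVP in the gas phase that comes to -4.8 kcal/mol. It also has a reaction energy in electronic energy between the minima at the two ends of the path at ωB97M-V/def2-TZVP//B3LYP-D3(BJ)/def2-SVP in the gas phase that comes to -2.2 kcal/mol.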